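How close can someone get to this reaction from the structures alone, and where does such a forecast land?

Begin with what the forecaster could see. It had the two structures, the bonds that change, the level, the medium and the question. The calculation's numbers stayed hidden from it. Here is the step as it stood on the page: `COC(=O)[c:3]1nc[cH:4][n:1][n:9]1.c1csc([C:2]#[CH:5])c1>>COC(=O)[c:3]1nc[cH:4][c:2](-c2cccs2)[cH:5]1.[N:1]#[N:9]`. The step drawn here, read from left to right, is a Diels-Alder reaction of a triazine or pyridazine with an alkyne in which dinitrogen leaves in the same kinetic step. From the saddle point the path followed at this level leads down to the aromatic ring and N2 and passes the bicyclic adduct's geometry without stopping at a minimum. Partner A is `COC(=O)[c:3]1nc[cH:4][n:1][n:9]1`, which bears N1, C3, C4 and N9, and partner B is `[CH:5]#[C:2]c1cccs1`, which bears C2 and C5.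

Let us read the drawing together. Partner A is a six-membered ring holding three nitrogen atoms. The ester group sits on C3, C3 is bonded to N9, N9 to N1, and N1 to C4. Partner B carries a thiophene ring on C2, the inner carbon of the alkyne, and C5 is the terminal carbon with its hydrogen. As drawn, C3-C5 and C4-C2 form, C3-N9 and N1-C4 break, and N1 leaves with N9 as dinitrogen.

Now follow the reasoning, one guess at a time. The forecaster reasoned, mistakenly, that the ester would make C3 the most electrophilic carbon of the ring; by conjugation the ester activates the far carbon, C4, rather than the one that bears it. It reasoned that the thiophene ring would push electron density toward C5 and make it the most nucleophilic end of the alkyne. C3-C5 should then form well ahead of C4-C2. C2 was thought to be the positive end of the developing polarization, so C4-C2 should still be long at the transition state.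

The ring bonds to the two departing nitrogens should be scarcely disturbed at the saddle point. The forecaster argued that C3-N9 and N1-C4 would break on the far side of it. N1-C4 should stay only marginally stretched from its length in the reactant. The forecaster concluded that long forming bonds and intact leaving bonds would put the transition state early.

For the height of the climb, the forecaster argued that an alkyne would react less readily than an alkene and that bringing the partners together would carry a real cost. The ester should activate the ring, and the polarized path should ease the demand. From there the forecaster guessed a single figure for the barrier above the complex of the two partners.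

Now to the calculation, item by item, starting with the geometry. Take the new bond at C2. The computed path reaches a C4-C2 distance of 1.41 Å at the product end of the path, and the optimised saddle point has a C4-C2 distance of 2.41 Å at the transition state. The forecast of 2.70 Å for C4-C2 was 0.29 Å too long. Across the ring, the other new bond stands at a C3-C5 distance of 1.98 Å.

Turn next to the ring bond at C4. The computed path opens with an N1-C4 distance of 1.33 Å at the reactant end of the path, and the saddle point has an N1-C4 distance of 1.36 Å at the transition state. The forecast of 1.36 Å for N1-C4 was exactly right, which counts as a hit. On the far side of the ring, C3 and N9 begin the path with a C3-N9 distance of 1.33 Å at the reactant end of the path and reach a C3-N9 distance of 1.40 Å at the transition state.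

Lengths alone leave open how far each change has come, so we turn to bond orders, and here the charges are IAO charges and the bond orders are of Wiberg's kind, in the IAO basis, at B3LYP-D3(BJ)/def2-SVP. The two new bonds show a C3-C5 bond order of 0.44 at the transition state and a C4-C2 bond order of 0.23. The two ring bonds on the nitrogens show a C3-N9 bond order of 1.17 and an N1-C4 bond order of 1.33. Between the two nitrogens stands an N9-N1 bond order of 1.59, and the alkyne keeps a C5-C2 bond order of 2.36. The four forming and breaking bonds have made 20% of their change in bond order on average. The blind forecast that the transition state would be early holds: the saddle point is early. The path runs in two stages through a single transition state, with no minimum between them.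

A word on the orbitals of the two molecules: the gap from the HOMO of partner A to the LUMO of partner B at B3LYP-D3(BJ)/def2-SVP, 5.4 eV, is larger than the gap from the HOMO of partner B to the LUMO of partner A at B3LYP-D3(BJ)/def2-SVP, 3.8 eV.

For the height of the climb, energies are given in free energy (harmonic, 1 atm) at ωB97M-V/def2-TZVP//B3LYP-D3(BJ)/def2-SVP in the gas phase, unless something else is named, and a barrier is counted from the complex of the two partners. Between the two ends of the path, the calculation places a -101.5 kcal/mol reaction energy in free energy (harmonic, 1 atm) between the minima at the two ends of the path at ωB97M-V/def2-TZVP//B3LYP-D3(BJ)/def2-SVP in the gas phase. The cost of bending the partners comes next. The electronic distortion energy of partner A at B3LYP-D3(BJ)/def2-SVP in the gas phase, 26.2 kcal/mol, is larger than that of partner B, 10.2 kcal/mol. Now the barrier from the complex itself. On the geometries optimised at B3LYP-D3(BJ)/def2-SVP, the saddle point's and those of the minima on both sides, the barrier in free energy (harmonic, 1 atm) above the complex of the two partners in the gas phase comes to 28.5 kcal/mol at B3LYP-D3(BJ)/def2-SVP, 29.6 kcal/mol at B3LYP-D3(BJ)/def2-TZVP, 24.6 kcal/mol at PBE0-D3(BJ)/def2-SVP, 32.2 kcal/mol at ωB97X-D/6-311+G(d,p) and 30.7 kcal/mol at ωB97M-V/def2-TZVP. The blind forecast of 30.0 kcal/mol for the barrier in free energy (harmonic, 1 atm) above the complex of the two partners at ωB97M-V/def2-TZVP//B3LYP-D3(BJ)/def2-SVP in the gas phase was 0.7 kcal/mol too low, which counts as a hit.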